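In `O=[C:6]1[CH2:8]/[C:7](=C\c2ccncc2)[O:3]1>>O=[C:6]=[CH2:8].C(c1ccncc1)=[C:7]=[O:3]`, the bonds to break are C8-C7 and C6-O3, and no bond has to be made between atoms that start out apart. The starting material is a lactone with a four-membered ring, and going round that ring you meet C6, C8, C7 and O3. C6 is the carbonyl carbon, with its oxygen outside the ring. C8 stands between C6 and C7 and carries two hydrogens and no other group. C7 carries, outside the ring, a double bond to a carbon with one hydrogen. That outer carbon bears a pyridine ring, attached through the ring carbon opposite the nitrogen. Once the two ring bonds are cut, the one molecule has become two. C8-C6 rises to a double bond in the parent ketene, and O3-C7 rises to a double bond in the other ketene, the one that bears the pyridine ring. Each of C6 and C7 now has two double bonds, one to oxygen and one to carbon.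

The numbers of 54 reactions of our own computing, each, as drawn, a [2+2] cycloreversion of a 4-alkylidene beta-lactone to two ketenes, stand together on a card (a summary in numbers, counted over reactions of one class) of this reaction's class; they all start from a beta-lactone with no group at position 3 and an exocyclic double bond at position 4 whose outer carbon bears either one group or methyl and a second group, a 4-isopropylidene beta-lactone with one group at position 3, or a 4-methylene beta-lactone with methyl and a second group at position 3. At ωB97M-V/def2-TZVP//B3LYP-D3(BJ)/def2-SVP in the gas phase, all energies are electronic; a barrier counts from the minimum at the reactant end of the path. The card's barriers: median 49.7 kcal/mol; eight in ten from 45.1 kcal/mol to 54.1 kcal/mol. Estimating each member by the median of all the others gives a mean absolute error of 2.6 kcal/mol, and 52% of the members come out within two kcal/mol. The other members' median gives this reaction 49.7 kcal/mol. The calculation on this reaction itself puts the barrier at 48.3 kcal/mol. That lies inside the span of the card's middle eight tenths. The estimate missed by 1.4 kcal/mol, too high; that is smaller than the card's mean error of 2.6 kcal/mol. At the saddle point, C8-C7 measures 1.61 Å to 1.77 Å in eight of ten of the card's reactions, 1.65 Å by the card's estimate and 1.65 Å in the calculation; C6-O3 measures 2.32 Å to 2.46 Å in eight of ten of the card's reactions, 2.42 Å by the card's estimate and 2.35 Å in the calculation.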